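The groups on the reacting atoms can be read straight off the drawing: `FC(F)(F)[C:7]#[N+:9][S-:3].C[C:4]1=[CH:2]CCCC1=O>>C[C@@:4]12C(=O)CCC[C@@H:2]1[S:3][N:9]=[C:7]2C(F)(F)F`. In the left-hand partner, C7 carries the trifluoromethyl group and is triply bonded to N9, and N9 carries S3 at the end of the chain. The drawing puts a positive formal charge on N9 and a negative formal charge on S3. This partner is a nitrile sulfide, a chain of three atoms with a reactive end on each side. The other partner is a six-membered ring ketone. C4 carries a methyl group and stands next to the ring carbonyl carbon. C2 carries one hydrogen and stands next to a ring methylene. C4 and C2 are joined by the ring's double bond, and the partner is a cyclohexenone with a methyl group on the alkene carbon beside the ketone.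

To get from left to right, the two ends of the chain must reach the two ends of that double bond. The drawing pairs them in one way: C7-C4 is a new bond, and S3-C2 is a new bond. C4 carries the methyl group and ends up with four carbon neighbours. C2 keeps its hydrogen and picks up the sulfur. C4-C2 drops to a single bond. C7-N9 is drawn triple on the left and double on the right. The formal charges are gone from the product, and the ketone and the trifluoromethyl group stay as drawn.

The product as drawn holds a new five-membered ring fused to the old six-membered ring. Going round the new ring, the atoms are C4, C2, S3, N9 and C7. The two rings share C4-C2.

A chemist planning this step asks one thing next: how high is the barrier?

Energies are electronic, at B3LYP-D3(BJ)/def2-SVP; the barrier is counted from the complex of the two partners; each number in a solvent rests on single points at the gas-phase geometries and is set against the gas phase; 0.5 kcal/mol or less counts as about the same.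

The calculation gives this step a barrier of 8.3 kcal/mol in the gas phase.

With the conductor-like model, acetonitrile raises the barrier by 0.1 kcal/mol; toluene raises it by 0.1 kcal/mol: both count as about the same as in the gas phase.

With SMD, acetonitrile raises the barrier by 0.6 kcal/mol; toluene raises it by 0.6 kcal/mol.

The conductor-like model and SMD lie within 0.5 kcal/mol of each other in the barrier, for each solvent.

The charges are IAO charges.

The labelled atoms are C7, N9 and S3 of the nitrile sulfide and C4 and C2 of the cyclohexenone; at them C7-C4 and S3-C2 form, C4-C2 drops to a single bond, and C7-N9 is drawn triple on the left and double on the right.

Signs aside, the labelled atoms bear 0.15 e more charge at the transition state than at the reactant end of the path.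

Of every 100 steps computed alike whose labelled atoms bear over 0.10 e more charge, signs aside, at the transition state, acetonitrile in the conductor-like model lowers the barrier in 64, leaves it about the same in 21 and raises it in 15: this step is one of the 21 with about the same barrier; in SMD acetonitrile raises this step's barrier.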